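Which bonds have to be made and broken in `COC(=O)[C@H:2]([CH3:6])[N+:7](C)(C)[O-:3]>>COC(=O)[CH:2]=[CH2:6].C[N:7](C)[OH:3]`? The step drawn here, read from left to right, is a Cope elimination. You make one bond, H6-O3, and you break two, H6-C6 and C2-N7. What are you starting from? The reactant is an amine oxide: N7 carries a formal positive charge and bears two methyl groups, C2 and O3, and O3 carries a formal negative charge. And what sits on C2? It is a stereocentre with one hydrogen, the methyl ester group, the methyl carbon C6 and N7. Where does the hydrogen come from? H6 is one of the three hydrogens on C6, and it passes from C6 to O3. C2 and C6 are bonded to each other in the reactant, and C6-C2 rises to a double bond. What do you end up with? Two neutral molecules. One is methyl acrylate, `[CH2:6]=[CH:2]C(=O)OC`, with the ester group on C2 and a methylene end at C6. The other is dimethylhydroxylamine, `C[N:7](C)[OH:3]`, in which N7 bears two methyl groups and O3, and O3 bears the former H6. The geometries are those optimised in the gas phase, and a solvent model enters by single-point energies on them; the barriers told here are electronic energies, all at B3LYP-D3(BJ)/def2-SVP; a barrier is counted from the reactant at its lowest located minimum. For this step a barrier of 12.8 kcal/mol in the gas phase stands beside one of 15.2 kcal/mol in a conductor-like polarizable continuum model of toluene: a change of +2.4 kcal/mol. Taking the 73 counted steps of the class together, the shifts centre on a median of +2.4 kcal/mol, with eight of ten inside +1.4 kcal/mol to +3.0 kcal/mol; this step belongs to those counted and lies within that span. Turning to a further step of this class, add 2.4 kcal/mol to the value in the gas phase, and the result estimates that step's barrier in the conductor-like model of toluene; the margin that goes with the estimate is 1.0 kcal/mol, the span's greatest distance from the median; the margin speaks of the shift alone and leaves open whether the continuum model is right. Put to this step, the rule gives 12.8 kcal/mol plus 2.4 kcal/mol, or 15.2 kcal/mol: to the tenth the barrier computed in the conductor-like model of toluene; without the 2.4 kcal/mol of the rule the gap is 2.4 kcal/mol. This step's gas-phase barrier is better taken from ωB97M-V/def2-TZVP, which on the same geometries gives 24.7 kcal/mol.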